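In `[H]/N=[C:2](/[NH2:7])[C:1](C)=O` the carbon C2 carries three groups: an imino group, an amino group whose nitrogen is N7, and an acetyl group attached through its carbonyl carbon C1. The step as drawn is `[H]/N=[C:2](\[C:1](C)=O)[NH2:7]>>C[CH:1]=O.N=[C:2]=[NH:7]`. By its class are meant the steps of two public data sets, computed anew, that share its pattern of bonds formed, broken and changed in order between the same elements. The reacting atoms are C1, C2, N7 and H7. Besides its bond to C2, the carbon C1 bears a methyl group and a doubly bonded oxygen, and the reactant has no hydrogen on this carbon. N7 is singly bonded to C2 and bears two hydrogens, one of which is H7. The imino nitrogen on C2 bears one hydrogen, and its bond to C2 is drawn double on both sides of the arrow. The reactant is an open chain with no formal charges, and this one molecule gives two. The carbon-carbon bond C2-C1 breaks, which separates the acetyl part from the part that holds both nitrogens. The bond N7-H7 breaks as well, and H7 ends on C1, where the new bond C1-H7 forms. The bond C2-N7 rises to a double bond. The products are acetaldehyde `C[CH:1]=O`, in which C1 now bears the former H7 as its new substituent, and carbodiimide `N=[C:2]=[NH:7]`, in which C2 stands between two doubly bonded nitrogens and N7 keeps one hydrogen. At the saddle point of this step the reacting atoms C1, C2, N7 and H7 form a ring of four atoms. Geometries from B3LYP-D3(BJ)/def2-SVP; on them electronic energies in the gas phase, barriers from the minimum at the reactant end of the path. At B3LYP/def2-SVP this step's barrier is 94.5 kcal/mol, at B3LYP-D3(BJ)/def2-SVP 94.9 kcal/mol: a move by +0.4 kcal/mol. Of its class 175 steps are computed alike: for them that move has a median of 0.0 kcal/mol, and eight of ten lie between -0.5 kcal/mol and +0.6 kcal/mol: this step lies inside that span. Between B3LYP/def2-SVP and B3LYP-D3(BJ)/def2-SVP the class's median move is small, 0.0 kcal/mol: on a next step of this class computed alike it is the allowance that counts: 0.6 kcal/mol around the barrier at B3LYP/def2-SVP with the median added, as in eight of ten or more of these steps. On this step itself 94.5 kcal/mol with the median added gives 94.5 kcal/mol, 0.4 kcal/mol from the 94.9 kcal/mol at B3LYP-D3(BJ)/def2-SVP: within that allowance; without the median added the miss is 0.4 kcal/mol; this step is one of the 175 steps counted.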